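The ring to keep an eye on is the one the reacting atoms form at the saddle point: six atoms, and the drawn reaction tells you which ones, `C[C:1]1=[CH:7]CC[CH:5]=[CH:2]1.C1COC([CH:6]=[O:8])O1>>C[C:1]1=[CH:2][C@@H:5]2CC[C@H:7]1[O:8][C@H:6]2C1OCCO1`. As drawn, from left to right, this step is a hetero-Diels-Alder reaction of a diene with a heterodienophile.

Read the left side the way you read any scheme. In `C[C:1]1=[CH:7]CC[CH:5]=[CH:2]1` the six-membered carbon ring holds two double bonds, C1-C7 and C5-C2, joined through C2-C1. A methyl group sits on C1, and two methylene groups link C5 and C7 the other way round the ring. The partner `[O:8]=[CH:6]C1OCCO1` is an aldehyde: C6-O8 is its carbon-oxygen double bond, and C6 also carries a five-membered ring with two oxygens in it. Going across to the right side, two bonds form, C5-C6 and C7-O8. C1-C7, C5-C2 and C6-O8 each drop to a single bond, and C2-C1 rises to a double bond. So the six atoms of the ring are C5, C2, C1, C7, O8 and C6, and the saddle point is an exo one.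

The saddle point and the minima on both sides were optimised at B3LYP-D3(BJ)/def2-SVP in the gas phase, and every other level here is a single point on those geometries. Anyone who meets a barrier in a paper has plain questions to put to it. What barrier does each level give for this saddle point? What reaction energy does each give for this step? And how far does each barrier stand from the one at the geometry's own level?

The setting, unless another is named: electronic energy, B3LYP-D3(BJ)/def2-SVP, the gas phase, with a barrier measured from the separated molecules. For the climb to the saddle point, the starting figure is a barrier of 13.5 kcal/mol at B3LYP-D3(BJ)/def2-SVP in the gas phase, in electronic energy, above the separated molecules. A first single point gives a barrier of 23.3 kcal/mol at B3LYP/def2-SVP//B3LYP-D3(BJ)/def2-SVP in the gas phase, in electronic energy, above the separated molecules. With the basis set swapped, the next one yields a barrier of 22.9 kcal/mol at B3LYP/6-31G(d)//B3LYP-D3(BJ)/def2-SVP in the gas phase, in electronic energy, above the separated molecules. A different functional on that basis set brings a barrier of 16.1 kcal/mol at M06-2X/6-31G(d)//B3LYP-D3(BJ)/def2-SVP in the gas phase, in electronic energy, above the separated molecules.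

Now the far end of the path, the product against the two starting molecules. The calculation starts here from a reaction energy of -25.9 kcal/mol at B3LYP-D3(BJ)/def2-SVP in the gas phase, in electronic energy, between the separate, relaxed molecules of the two sides. The first single point has a reaction energy of -16.9 kcal/mol at B3LYP/def2-SVP//B3LYP-D3(BJ)/def2-SVP in the gas phase, in electronic energy, between the separate, relaxed molecules of the two sides. The swapped basis set brings a reaction energy of -16.0 kcal/mol at B3LYP/6-31G(d)//B3LYP-D3(BJ)/def2-SVP in the gas phase, in electronic energy, between the separate, relaxed molecules of the two sides. The different functional on that basis set yields a reaction energy of -31.8 kcal/mol at M06-2X/6-31G(d)//B3LYP-D3(BJ)/def2-SVP in the gas phase, in electronic energy, between the separate, relaxed molecules of the two sides.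

Back to the barrier, and to the gap between each single point and the geometry's own level. Set against B3LYP-D3(BJ)/def2-SVP, B3LYP/def2-SVP//B3LYP-D3(BJ)/def2-SVP raises the barrier, counted from the separated molecules, by 9.8 kcal/mol; both barriers are in electronic energy in the gas phase. For the next single point, set against B3LYP-D3(BJ)/def2-SVP, B3LYP/6-31G(d)//B3LYP-D3(BJ)/def2-SVP raises the barrier, counted from the separated molecules, by 9.4 kcal/mol; both barriers are in electronic energy in the gas phase. And for the remaining one, set against B3LYP-D3(BJ)/def2-SVP, M06-2X/6-31G(d)//B3LYP-D3(BJ)/def2-SVP raises the barrier, counted from the separated molecules, by 2.6 kcal/mol; both barriers are in electronic energy in the gas phase.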